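The bonds that form and break are read first, from the step itself: `C(#Cc1ccc([CH:3]=[O:2])s1)c1ccccc1.[RuH2:5]<-1<-2(<-[P](C)(C)CC[NH:6]2CC[P]1(C)C)<-[C-]#[O+]>>C(#Cc1ccc([CH2:3][O-:2])s1)c1ccccc1.[RuH+:5]<-1<-2(<-[NH:6](CC[P]2(C)C)CC[P]1(C)C)<-[C-]#[O+]`. As the drawing has it, C3-H5 forms while Ru5-H5 breaks. The change drawn is a hydride transfer from ruthenium to a carbonyl carbon, which gives an ion pair. At the start Ru5 bears carbon monoxide and an amine pincer with two dimethylphosphino arms. OrbMol v2 (a neural network potential) produced both geometries and energies.

The drawing also gives the metal a second hydrogen, unlabelled, which stays on Ru5 from start to end. In the other partner, the aldehyde group, with O2 on C3, sits on a thiophene ring, and the same ring bears a phenylethynyl group on its other carbon beside sulfur. The alkyne and the phenyl ring take no part in the drawn change. In the end form, the drawing places the negative charge on O2 and the positive charge on the ruthenium centre.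

Some matters stay open in the drawing. Are the partners apart or together before the step? The two molecules lie together as a single complex at the start.

How far has H5 travelled at the transition state? C3-H5 is 1.63 Å at the transition state, and Ru5-H5 is 1.74 Å in the transition structure. The angle Ru5-H5-C3 measures 144° in the transition structure. O2-C3 is 1.25 Å at the saddle point.

Does the amine group already reach the aldehyde oxygen there? O2···H6 is 1.84 Å in the transition structure, and N6-H6 is 1.03 Å at the transition state. At the saddle point the angle N6-H6-O2 comes to 154°. At the saddle point Ru5-N6 measures 2.18 Å.

Does H5 part from the metal entirely after the step, and what becomes of H6? At the end H5 still bridges to Ru5, though the drawing shows no bond. H6 stays on N6, and at the end it holds O2 in an ion pair, and its own move was not followed. No bond lengths are given for the start and the end, as too few were checked.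

What does the step cost, and where does it end? OrbMol v2 aims to copy ωB97M-V/def2-TZVPD; a small network taught at this level on like steps corrected its electronic energies. The electronic energies hold no zero-point energy, while a hydrogen moves in this step. Numbers mean gas-phase electronic energy, measured from the starting form. The climb to the saddle point gives an activation barrier of 3.9 kcal/mol. The start is one located arrangement of the partners, in one conformer, which need not be the lowest. The end lies at -0.4 kcal/mol against the start, which counts as level.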